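`c1ccc(O[C:7]([CH:2]=[C:10]=[O:6])=[O:3])cc1.C[CH:1]=[O:5]>>C[C@@H:1]1[O:3][C:7](Oc2ccccc2)=[CH:2][C:10](=[O:6])[O:5]1`

`c1cc([C:7]([CH:2]=[C:10]=[O:6])=[O:3])co1.C[CH:1]=[O:5]>>C[C@@H:1]1[O:3][C:7](c2ccoc2)=[CH:2][C:10](=[O:6])[O:5]1`

The two reactions shown share their class: either one, taken from left to right as drawn, is a [4+2] cycloaddition of an alpha-oxoketene with a carbonyl compound to a 1,3-dioxin-4-one.

Both the phenoxy member and the 3-furyl member take the same partner, acetaldehyde, and in both the same labelled atoms change their bonds. The left-hand side of each reaction holds two separate molecules. One is the alpha-oxoketene, in which C7 carries O3 as a carbonyl oxygen and is joined to C2, and C2 is doubly bonded to the ketene carbon C10. The other is the aldehyde, with C1 doubly bonded to O5. The right-hand side holds one molecule, and that molecule has a ring of six members. In ring order its atoms are C1, O3, C7, C2, C10 and O5.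

Two bonds are new: O3-C1 forms and C10-O5 forms. Every pair of atoms bonded on the left-hand side is still bonded on the right-hand side, but the drawn bonds differ: O3-C7 drops to a single bond, C2-C10 drops to a single bond and C1-O5 drops to a single bond, while C7-C2 rises to a double bond.

The one group that is changed is the group on C7: in the phenoxy member it is joined to C7 through its oxygen, and in the 3-furyl member through a carbon of the furan ring. On both sides of the reaction this group sits directly on an atom whose bonds change. On the left-hand side C7 is a carbonyl carbon; on the right-hand side it is a ring atom at one end of the double bond to C2. C7 stands next to O3, where the new bond to C1 forms.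

Lower means further towards the negative; at 1.0 kcal/mol or less apart, two reaction energies are too close to call; either member's reaction energy is a difference between the separate, relaxed molecules of the two sides: right-hand side less left-hand side; gas phase and electronic energy are common to the four reaction energies; at neither level is a structure relaxed again: reactants and products stand as optimised at B3LYP-D3(BJ)/def2-SVP.

The phenoxy member has a reaction energy of -22.0 kcal/mol at B3LYP-D3(BJ)/def2-SVP, the 3-furyl member one of -35.0 kcal/mol; the difference comes to 13.0 kcal/mol, and the lower value belongs to the 3-furyl member.

At B3LYP-D3(BJ)/def2-TZVP, -15.1 kcal/mol is computed as the reaction energy of the phenoxy member, -27.8 kcal/mol as that of the 3-furyl member, so that the 3-furyl member lies 12.7 kcal/mol lower.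

The difference, the 3-furyl member's reaction energy less the phenoxy member's, is itself a reaction energy: that of a formal exchange, the 3-furyl member's reaction run forwards and the phenoxy member's run backwards.

The step from B3LYP-D3(BJ)/def2-SVP to B3LYP-D3(BJ)/def2-TZVP changes the reaction energy of the phenoxy member by +6.9 kcal/mol and that of the 3-furyl member by +7.2 kcal/mol; the difference between the two changes by 0.3 kcal/mol, from -13.0 kcal/mol to -12.7 kcal/mol.

In this class, where 824 pairs of 468 reactions are counted, by size, reaction energies shift by 7.5 kcal/mol in the median and differences change by 0.5 kcal/mol; eight in ten differences change by no more than 1.0 kcal/mol; a lower member can be named at B3LYP-D3(BJ)/def2-SVP in 551 pairs: at B3LYP-D3(BJ)/def2-TZVP the same member is lower in 502, the other in none, and the call is too close in 49; that count includes this pair.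

If the pair is a new one of this class, carry the difference at B3LYP-D3(BJ)/def2-SVP over unchanged; eight times out of ten the difference at B3LYP-D3(BJ)/def2-TZVP lies within 1.0 kcal/mol of that; in 502 of the 551 ranked pairs the lower member stays the same; one reaction energy alone shifts by 7.5 kcal/mol in the median, at least double the 0.5 kcal/mol of a difference; what is measured is the change of level, not the error of either level.

For this pair the rule is off by 0.3 kcal/mol, a miss within the 1.0 kcal/mol that covers eight pairs in ten; the ranking is the same both times: the 3-furyl member lies lower at B3LYP-D3(BJ)/def2-SVP and at B3LYP-D3(BJ)/def2-TZVP.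

How often such an estimate holds was counted on some computed cases of the class; for further cases it may hold less often.

B3LYP-D3(BJ)/def2-TZVP puts the reaction energies too high: on the same geometries ωB97M-V/def2-TZVP gives -21.1 kcal/mol for the phenoxy member and -33.1 kcal/mol for the 3-furyl member.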